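`CN(C)C(=O)[CH:2]=[N+:6]=[N-:5].C/[CH:1]=[CH:9]/C=O`

Two new bonds have to be made: C2-C9 forms and N5-C1 forms. No bond is broken outright. The partners are the diazo compound `CN(C)C(=O)[CH:2]=[N+:6]=[N-:5]` and the enal `C/[CH:1]=[CH:9]/C=O`. In the diazo compound C2 bears the dimethylamide carbonyl group and is doubly bonded to N6, which carries a formal positive charge; the terminal N5 carries the formal negative charge. In the enal C1 bears the methyl group and C9 bears the aldehyde group. As C2 joins C9 and N5 joins C1, C2-N6 drops to a single bond and C9-C1 drops to a single bond. The product `CN(C)C(=O)[C@H:2]1[N:6]=[N:5][C@@H:1](C)[C@@H:9]1C=O` is a ring of five atoms in which a nitrogen-nitrogen double bond lies between the two carbon atoms C2 and C1. At the saddle point the reacting atoms C2, N6, N5, C1 and C9 form a ring of five atoms.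

How high is the barrier of this step? The question has no answer until a convention is fixed. From which starting point is the climb counted? Which level of theory supplies the energy on the given geometries? In which medium? The convention used here is this: barriers are counted from the separated molecules; unless something else is named they are given in electronic energy, in the gas phase, at ωB97M-V/def2-TZVP//B3LYP-D3(BJ)/def2-SVP. Under it the calculation gives a barrier in electronic energy above the separated molecules at ωB97M-V/def2-TZVP//B3LYP-D3(BJ)/def2-SVP in the gas phase that comes to 15.5 kcal/mol.

The starting point comes next. What does the climb amount to when it is counted from the two molecules held side by side? The same saddle point then shows a barrier in electronic energy above the complex of the two partners at ωB97M-V/def2-TZVP//B3LYP-D3(BJ)/def2-SVP in the gas phase that comes to 23.4 kcal/mol. How far apart do the two zeros lie at the level of the geometry itself? There, counted from the complex of the two partners the barrier in electronic energy at B3LYP-D3(BJ)/def2-SVP in the gas phase is 11.1 kcal/mol higher than counted from the separated molecules. Keep basis-set superposition in mind: with a double-zeta basis, partners that sit close use each other's basis functions, so the complex and the saddle point both come out a few kcal/mol too low relative to the separated molecules.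

The level of theory is the next variable, with geometries held fixed. Set side by side, the barrier in electronic energy above the separated molecules in the gas phase, always with the saddle point and the minima on both sides as optimised at B3LYP-D3(BJ)/def2-SVP, comes to 9.9 kcal/mol at B3LYP-D3(BJ)/def2-SVP, 14.5 kcal/mol at M06-2X/6-311+G(d,p), 11.9 kcal/mol at M06-2X/6-31G(d), 13.1 kcal/mol at ωB97X-D/def2-SVP and 15.5 kcal/mol at ωB97M-V/def2-TZVP. Each shift can be stated against the geometry's own level. For the first functional, in electronic energy in the gas phase, the change from B3LYP-D3(BJ)/def2-SVP to M06-2X/6-31G(d)//B3LYP-D3(BJ)/def2-SVP raises the barrier, counted from the separated molecules, by 1.9 kcal/mol. With the other basis, in electronic energy in the gas phase, the change from B3LYP-D3(BJ)/def2-SVP to M06-2X/6-311+G(d,p)//B3LYP-D3(BJ)/def2-SVP raises the barrier, counted from the separated molecules, by 4.6 kcal/mol. Likewise, in electronic energy in the gas phase, the change from B3LYP-D3(BJ)/def2-SVP to ωB97X-D/def2-SVP//B3LYP-D3(BJ)/def2-SVP raises the barrier, counted from the separated molecules, by 3.2 kcal/mol.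

The medium remains. What does a continuum around the molecules do to the same climb? For toluene, going from the gas phase to a conductor-like polarizable continuum model of toluene at B3LYP-D3(BJ)/def2-SVP, in electronic energy, raises the barrier, counted from the separated molecules, by 1.5 kcal/mol. With the second model of that solvent, going from the gas phase to the SMD (solvation model based on density) continuum model of toluene at B3LYP-D3(BJ)/def2-SVP, in electronic energy, raises the barrier, counted from the separated molecules, by 1.8 kcal/mol. For acetonitrile, going from the gas phase to a conductor-like polarizable continuum model of acetonitrile at B3LYP-D3(BJ)/def2-SVP, in electronic energy, raises the barrier, counted from the separated molecules, by 3.0 kcal/mol. Finally, going from the gas phase to the SMD (solvation model based on density) continuum model of acetonitrile at B3LYP-D3(BJ)/def2-SVP, in electronic energy, raises the barrier, counted from the separated molecules, by 2.3 kcal/mol.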